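How does this hydroxy aldehyde split into two smaller molecules, and what barrier does that take?

Read the groups off the drawing of the step first, `C=[CH:6][CH:2](O)[CH:9](C)[CH:1]=O>>C/[CH:9]=[CH:2]\O.C=[CH:6][CH:1]=O`: a hydroxyl group and a hydrogen sit on C2, a methyl group and a hydrogen on C9. Its class: steps of two public data sets, computed anew, in which bonds between the same elements form, break and change their order in the same pattern.

Now take the four reacting atoms in turn. C1 is the carbon of the aldehyde group: it bears a hydrogen and a double bond to oxygen, and it is joined to C9. C6 is the inner carbon of a vinyl group: it bears a hydrogen and a double bond to the terminal methylene carbon, and it is joined to C2. C2 and C9 are joined to each other by a single bond. The reactant, `C=[CH:6][CH:2](O)[CH:9](C)[CH:1]=O`, is an open chain with no ring drawn in it. Its backbone runs from the vinyl group through C2 and C9 to the aldehyde group.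

Now the changes, all in the same step. Two bonds break, C2-C6 and C9-C1. One bond forms, C1-C6, and C2-C9 rises to a double bond. At the saddle point the reacting atoms form a ring of four atoms.

Two things are new in the products. The C1-C6 bond gives propenal, `C=[CH:6][CH:1]=O`, where C1 keeps its oxygen and hydrogen and now bears the vinyl carbon C6. The double bond C2-C9 gives the enol `C/[CH:9]=[CH:2]\O`, where C2 bears the hydroxyl group and C9 the methyl group.

Geometries from B3LYP-D3(BJ)/def2-SVP; on them electronic energies in the gas phase, barriers from the minimum at the reactant end of the path. At M06-2X/def2-TZVP this step's barrier is 72.3 kcal/mol, at ωB97M-V/def2-TZVP 72.9 kcal/mol: a move by +0.6 kcal/mol. That move has a median of +0.6 kcal/mol in its class (413 steps computed alike) and runs from -0.9 kcal/mol to +1.7 kcal/mol in eight of ten: this step lies inside that span. For a next step of this class computed alike: add the class's median to the barrier at M06-2X/def2-TZVP and allow for 1.5 kcal/mol: in eight of ten or more of these steps the sum lay that near the barrier at ωB97M-V/def2-TZVP. For this step too the sum came within the allowance: 72.9 kcal/mol, 0.0 kcal/mol from its barrier at ωB97M-V/def2-TZVP; taken as it is, the barrier at M06-2X/def2-TZVP misses that at ωB97M-V/def2-TZVP by 0.6 kcal/mol; this step is itself among the 413 steps counted.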